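`C1CC([C:8]2=[CH:5][C@@H:6]([B:9]3OCCO3)[CH:1]=[CH:7]2)C1`

Start with the drawing. The cyclic boron ester sits on C6, a ring carbon that also carries one hydrogen. C6 has C5 and C1 as neighbours, and both of these are alkene carbons. The cyclobutyl group sits on C8, the ring carbon joined to C5 and C7. The central ring is made of five carbons.

The step as drawn is `C1CC([C:8]2=[CH:5][C@@H:6]([B:9]3OCCO3)[CH:1]=[CH:7]2)C1>>C1CC([C:8]2=[CH:7][C@H:1]([B:9]3OCCO3)[CH:6]=[CH:5]2)C1`. B9-C6 breaks and B9-C1 forms. C6-C5 rises to a double bond, C7-C8 rises to a double bond, C1-C7 drops to a single bond and C8-C5 drops to a single bond.

The step drawn here, read from left to right, is a [1,5]-sigmatropic shift of a boryl group around a cyclopentadiene ring.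

The two sides of this step are mirror images of one molecule, which a drawing without stereo marks does not show: the step is degenerate.

The forecaster reasoned that the empty orbital on boron would help in a bridged transition state. It reasoned that the two oxygens on boron would feed that orbital. It expected this to weaken the help and raise the barrier. The forecaster thought that both ends would carry the same arrangement of groups, with the cyclobutyl group on an alkene carbon each time. It expected the two ends to lie almost level in energy.

How high is the climb for boron? What follows is electronic energy at ωB97M-V/def2-TZVP on geometries from B3LYP-D3(BJ)/def2-SVP in the gas phase, with each barrier counted from the reactant at its lowest located minimum, wherever nothing else is named. The calculation gives a 13.9 kcal/mol barrier above the reactant at its lowest located minimum, in electronic energy at ωB97M-V/def2-TZVP//B3LYP-D3(BJ)/def2-SVP in the gas phase. On the barrier: the blind forecast of 21.0 kcal/mol for the barrier in electronic energy above the reactant at its lowest located minimum at ωB97M-V/def2-TZVP//B3LYP-D3(BJ)/def2-SVP in the gas phase proved 7.1 kcal/mol too high.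

A synthetic chemist will ask which kind of energy that number is. Adding zero-point energy brings a 13.2 kcal/mol barrier above the reactant at its lowest located minimum, in electronic energy with zero-point energy at ωB97M-V/def2-TZVP//B3LYP-D3(BJ)/def2-SVP in the gas phase.

The enthalpy of activation is the heat taken up in going from the reactant to the saddle point at constant pressure. Here that means a 12.7 kcal/mol barrier above the reactant at its lowest located minimum, in enthalpy at ωB97M-V/def2-TZVP//B3LYP-D3(BJ)/def2-SVP in the gas phase.

Free energy is the next stop, and the harmonic treatment yields a 14.4 kcal/mol barrier above the reactant at its lowest located minimum, in free energy (harmonic, 1 atm) at ωB97M-V/def2-TZVP//B3LYP-D3(BJ)/def2-SVP in the gas phase. Treating the low modes after Grimme yields a 13.9 kcal/mol barrier above the reactant at its lowest located minimum, in free energy (low modes after Grimme, 1 atm) at ωB97M-V/def2-TZVP//B3LYP-D3(BJ)/def2-SVP in the gas phase.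

Now for the other levels. On the geometries optimised at B3LYP-D3(BJ)/def2-SVP, the saddle point's and those of the minima on both sides, the barrier in electronic energy above the reactant at its lowest located minimum in the gas phase comes to 13.3 kcal/mol at B3LYP-D3(BJ)/def2-SVP, 12.8 kcal/mol at M06-2X/6-311+G(d,p), 14.7 kcal/mol at ωB97X-D/6-311+G(d,p), 12.8 kcal/mol at ωB97X-D/def2-SVP and 13.9 kcal/mol at ωB97M-V/def2-TZVP.

Continuum solvent comes last. At B3LYP-D3(BJ)/def2-SVP, in electronic energy, the SMD (solvation model based on density) continuum model of acetonitrile in place of the gas phase moves the barrier, counted from the reactant at its lowest located minimum, by 0.7 kcal/mol: the two values count as about the same.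

And where does the step lead? The path ends with a reaction energy of -0.1 kcal/mol between the minima at the two ends of the path, in electronic energy at ωB97M-V/def2-TZVP//B3LYP-D3(BJ)/def2-SVP in the gas phase. The blind forecast of 0.3 kcal/mol for the reaction energy in electronic energy between the reactant and the product, each at its lowest located minimum at ωB97M-V/def2-TZVP//B3LYP-D3(BJ)/def2-SVP in the gas phase proved 0.3 kcal/mol too high, which counts as a hit.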